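`C[C@H:1]1[CH:2]=[C:8](c2ccncc2)[CH2:7][S:6]1(=O)=O>>C/[CH:1]=[CH:2]/[C:8](c1ccncc1)=[CH2:7].O=[S:6]=O`

`C[Si](C)(C)O[C:8]1=[CH:2][C@@H:1](C)[S:6](=O)(=O)[CH2:7]1>>C[Si](C)(C)O[C:8](/[CH:2]=[CH:1]/C)=[CH2:7].O=[S:6]=O`

Read from left to right, both reactions drawn here are of one class: each is a cheletropic loss of sulfur dioxide from a 3-sulfolene to a diene.

The one change between the two structures is the group on C8. In the 4-pyridyl member, C8 carries a pyridine ring, joined through the carbon opposite that ring's nitrogen. In the trimethylsiloxy member, C8 carries an oxygen, and that oxygen carries a silicon with three methyl groups.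

Each reactant is a five-membered ring of one sulfur and four carbons. Going round the ring, S6 holds two oxygens and is bonded to C1 and C7, C1 bears a methyl group, C2 is doubly bonded to C8, and C7 is a methylene.

In both reactions two bonds break, C1-S6 and C7-S6, and no bond forms between atoms that were apart. C1-C2 rises to a double bond, C8-C7 rises to a double bond, and C2-C8 drops to a single bond.

The changed group sits on an atom that keeps all its neighbours, next to C7, which loses its bond to S6, and two atoms along from C1, which loses its bond to S6 as well.

The products are sulfur dioxide, made up of S6 and its two oxygens, and an open-chain diene running from the methylene end C7 through C8 and C2 to C1, with the methyl group still on C1 and the changed group still on C8.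

A gap is called only where it is larger than 1.0 kcal/mol; both levels use one set of geometries, optimised at B3LYP-D3(BJ)/def2-SVP; both members' barriers are counted from the reactant at its lowest located minimum; the barriers are given in electronic energy, in the gas phase.

At B3LYP-D3(BJ)/def2-SVP one finds a barrier of 19.9 kcal/mol for the 4-pyridyl member and of 15.1 kcal/mol for the trimethylsiloxy member; the gap is 4.8 kcal/mol, and the lower barrier is the trimethylsiloxy member's.

At B3LYP-D3(BJ)/def2-TZVP the barrier is 23.6 kcal/mol for the 4-pyridyl member and 20.0 kcal/mol for the trimethylsiloxy member: the trimethylsiloxy member has the lower barrier, by 3.6 kcal/mol.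

With the change of level the 4-pyridyl member's barrier moves by +3.7 kcal/mol and the trimethylsiloxy member's by +4.9 kcal/mol; with its sign, as the trimethylsiloxy member's barrier less the 4-pyridyl member's, the gap reads -4.8 kcal/mol and then -3.6 kcal/mol: a move of 1.2 kcal/mol.

With 438 pairs of 294 reactions of this class counted, the sizes of the moves have these medians: 4.9 kcal/mol for a barrier, 0.5 kcal/mol for a gap; for eight of ten gaps the move is 1.2 kcal/mol or less; the order that is called at B3LYP-D3(BJ)/def2-SVP, in 266 pairs, stands at B3LYP-D3(BJ)/def2-TZVP in 223, is turned round in none and is too close to call in 43; this pair is among those counted.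

For a further pair of this class, what the gap is at B3LYP-D3(BJ)/def2-SVP serves as the estimate at B3LYP-D3(BJ)/def2-TZVP, and eight of ten stay within 1.2 kcal/mol of that; the barriers themselves move at least twice as far: 4.9 kcal/mol in the median against 0.5 kcal/mol; these numbers leave aside how near either level comes to the truth.

This pair's gap moves by 1.2 kcal/mol, within the allowance of 1.2 kcal/mol; the pair's order holds: the trimethylsiloxy member has the lower barrier at B3LYP-D3(BJ)/def2-SVP and at B3LYP-D3(BJ)/def2-TZVP.

How often such an estimate holds was counted on some computed cases of the class; for further cases it may hold less often.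

B3LYP-D3(BJ)/def2-TZVP puts the barriers too low: on the same geometries ωB97M-V/def2-TZVP gives 32.5 kcal/mol for the 4-pyridyl member and 29.4 kcal/mol for the trimethylsiloxy member.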